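Start with what the forecaster could see: the structures, the bonds that change, the level and the medium. It saw no number of the calculation. You get the same view: `C(Nc1[nH]nnn1)(=O)c1oc2c(c(=O)c1)c[c:3]([N+](=O)[O-])[cH:5][cH:7]2.F[C:9](F)F>>F[C:9]([C@@H:5]1[CH:7]c2c(C=[C:3]1[N+]([O-])=O)c(=O)cc(o2)C(Nc1[nH]nnn1)=O)(F)F`. What can you read off it? The substrate carries a nitro group on C3, and the neighbouring ring carbon C5 carries a hydrogen. On the right side, C5 carries that hydrogen and the trifluoromethyl group, and C7 is drawn as the radical carbon. The one bond drawn as forming is C5-C9. The drawing shows an addition of a small carbon radical to a carbon of a six-membered aromatic ring.

So how far apart should C5 and C9 stand at the saddle point? The forecaster reasoned that the new carbon-carbon bond and the fluorines would make the addition clearly exothermic. It concluded that the transition state should be early, with the attacking carbon well separated from C5.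

And how high should the barrier be? The forecaster expected a small electronic barrier, since the trifluoromethyl radical should be very reactive. It reasoned that a polar mismatch with the electron-poor ring should raise that barrier slightly, and that help from the nitro group for the forming radical should partly offset this. The forecaster argued that most of the free energy barrier would be entropic, since combining two species into one should cost free energy at a standard pressure. The forecaster inferred from all this one figure for the barrier and one length for C5-C9.

Now to the calculation. The source of structures and energies is the neural network potential OrbMol v2. From here on, the scale is gas-phase free energy (Grimme's treatment of low modes, 1 atm and 298 K), from the separated molecules.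

How high is the step? The addition comes out with a 15.6 kcal/mol barrier. The blind forecast of 14.0 kcal/mol for the barrier was 1.6 kcal/mol too low. The step as a whole carries a -7.4 kcal/mol reaction energy between the isolated, relaxed molecules of the two sides. A single starting conformer stands behind the barrier.

What about the geometry? Take the two ring bonds at C5 now. You find C5-C7 of length 1.37 Å at the path's reactant end and C3-C5 at 1.39 Å at the reactant end. Then come C5-C7 at 1.40 Å in the transition structure and C3-C5 at 1.42 Å at the saddle. Beside them stand C5-C7 at 1.49 Å at the product end of the path and C3-C5 at 1.49 Å at the product end.

And the new bond itself? Here you have C5-C9 of length 1.55 Å at the end of the path and C5-C9 at 2.21 Å at the transition state. The forecast of 2.28 Å for C5-C9 came out 0.07 Å too long. The potential approximates ωB97M-V in def2-TZVPD. A correction fitted to DFT on like steps raised the energy of the separated reactants by four tenths of a kcal/mol.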